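`C=C/[CH:3]=[C:5](Cl)\[CH:9]=[CH:8]/[CH3:7]`

A: H7-C3 forms and H7-C7 breaks: the hydrogen H7 travels from the methyl carbon C7 to C3, as in `C=C/[CH:3]=[C:5](Cl)\[CH:9]=[CH:8]/[CH3:7]>>C=C[CH2:3]/[C:5](Cl)=[CH:9]\[CH:8]=[CH2:7]`.

B: And the carbon chain between those two ends?

A: C7-C8 rises to a double bond, C8-C9 drops to a single bond, C9-C5 rises to a double bond, and C5-C3 drops to a single bond. The chlorine stays on C5 and the vinyl group stays on C3. So `C=C/C=C(Cl)\C=C/C` becomes `C=C/C=C(/Cl)CC=C`, and the methyl end turns into a methylene end.

B: Two things are open, then. How high is the saddle point of this hydrogen shift, and which of its possible numbers do we mean when we say "the barrier"?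

A: Let us fix the ground for every number: unless something else is named, an energy here is an electronic energy at ωB97M-V/def2-TZVP on geometries from B3LYP-D3(BJ)/def2-SVP in the gas phase, and a barrier is counted from the reactant at its lowest located minimum.

B: Start with the bare electronic energy. What does the shift cost there?

A: The calculation gives the shift a barrier of 41.9 kcal/mol in electronic energy above the reactant at its lowest located minimum at ωB97M-V/def2-TZVP//B3LYP-D3(BJ)/def2-SVP in the gas phase.

B: Same saddle point, now with zero-point energy. Where does it stand?

A: The step shows a barrier of 38.9 kcal/mol in electronic energy with zero-point energy above the reactant at its lowest located minimum at ωB97M-V/def2-TZVP//B3LYP-D3(BJ)/def2-SVP in the gas phase.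

B: And in enthalpy?

A: Here the step carries a barrier of 38.2 kcal/mol in enthalpy above the reactant at its lowest located minimum at ωB97M-V/def2-TZVP//B3LYP-D3(BJ)/def2-SVP in the gas phase.

B: One kind of energy remains. Say what it is before you quote it.

A: The free energy of activation is the difference in Gibbs energy between the transition state and the reactant, the quantity that enters the rate constant in transition state theory.

B: Take the harmonic treatment, with the standard state given as a pressure.

A: The hydrogen shift then has a barrier of 39.7 kcal/mol in free energy (harmonic, 1 atm) above the reactant at its lowest located minimum at ωB97M-V/def2-TZVP//B3LYP-D3(BJ)/def2-SVP in the gas phase.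

B: What happens with the low modes?

A: Treated separately, they leave the step with a barrier of 39.6 kcal/mol in free energy (low modes after Grimme, 1 atm) above the reactant at its lowest located minimum at ωB97M-V/def2-TZVP//B3LYP-D3(BJ)/def2-SVP in the gas phase.

B: One switch remains, the standard state. Go back to the harmonic treatment and give the standard state as a concentration. What comes out?

A: The step has a barrier of 39.7 kcal/mol in free energy (harmonic, 1 M) above the reactant at its lowest located minimum at ωB97M-V/def2-TZVP//B3LYP-D3(BJ)/def2-SVP in the gas phase.

B: And with the low modes treated separately again?

A: That variant carries a barrier of 39.6 kcal/mol in free energy (low modes after Grimme, 1 M) above the reactant at its lowest located minimum at ωB97M-V/def2-TZVP//B3LYP-D3(BJ)/def2-SVP in the gas phase.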